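`C[Si](C)(C)Oc1ccc[c:6]([N+:4]#[C-:5])c1`

The question is what the drawn step changes at its reacting atoms and what the calculation reports for its two sides. The reacting atoms are the ring carbon C6 and the two atoms of the group on it, N4 and C5; a trimethylsilyloxy group also stands on the benzene ring, meta to C6, with its oxygen bound to the ring and its silicon bearing three methyl groups. The step as drawn is `C[Si](C)(C)Oc1ccc[c:6]([N+:4]#[C-:5])c1>>C[Si](C)(C)Oc1ccc[c:6]([C:5]#[N:4])c1`. As drawn, from left to right, this step is a rearrangement of an isocyanide to a nitrile. The reactant, `[C-:5]#[N+:4][c:6]1cccc(O[Si](C)(C)C)c1`, is an aryl isocyanide: the group is bound to the ring through N4, which bears a formal positive charge, and C5 is its terminal atom, with a formal negative charge. The product, `C[Si](C)(C)Oc1ccc[c:6]([C:5]#[N:4])c1`, is an aryl nitrile: the cyano group is bound to the ring through C5, N4 is its terminal atom, and neither atom bears a formal charge. On the product side the new bond is C6-C5, between the ring carbon and the atom that is terminal in the reactant. C6-N4 breaks. Each side of the arrow holds one molecule, and the two molecules are isomers. Both reaction energies are differences between the reactant and the product, each at its lowest located minimum, product side less reactant side; everything here is at B3LYP-D3(BJ)/def2-SVP in the gas phase, the geometries and harmonic frequencies too; the class is one in which one molecule becomes another; 298.15 K, every species an ideal gas at 1 atm. This step's reaction energy is -19.3 kcal/mol in electronic energy and -18.9 kcal/mol in free energy: a correction of +0.4 kcal/mol. +0.1 kcal/mol is the entropy term by itself: with the count of molecules unchanged, translation carries over and rotation nearly so; the rest of the correction, +0.3 kcal/mol, is zero-point energy and thermal enthalpy. Whatever the class, over 14,077 computed steps in which one molecule becomes another, the largest with 26 non-hydrogen atoms, the middle one of the corrections is 0.0 kcal/mol; four in five stay between -1.7 kcal/mol and +2.8 kcal/mol; without a class to go by, the estimate is the electronic reaction energy itself, give or take 2.8 kcal/mol. Set apart as this class, 192 counted steps show a median correction of +0.4 kcal/mol, with +0.1 kcal/mol to +0.5 kcal/mol for four in five; the step told here stands inside that range. The class's rule gives a further step's reaction energy in free energy as its electronic reaction energy plus 0.4 kcal/mol, give or take 0.3 kcal/mol, that range's farthest reach from its median; the margins told here describe the correction's spread, not the reaction energy's accuracy. This step by the coarser rule: -19.3 kcal/mol unchanged, against -18.9 kcal/mol from the calculation, a gap of 0.4 kcal/mol, inside that rule's margin of 2.8 kcal/mol. With the class's median, -19.3 kcal/mol plus 0.4 kcal/mol, the estimate for this step, -18.9 kcal/mol, meets the computed value to the tenth; of the two the class's rule lands nearer.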